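`CC(C)Oc1cc[c:9]([O:3][CH2:6][CH:5]=[CH2:4])[cH:7][cH:1]1`

I start with the drawing. An allyl group, running C6, C5, C4, hangs on O3. O3 sits on the ring carbon C9. C7 is the ring neighbour of C9 and carries a hydrogen. C1 is the next ring carbon along. An isopropoxy group sits on the ring carbon beside C1, straight across the ring from C9.

Here is the step: `CC(C)Oc1cc[c:9]([O:3][CH2:6][CH:5]=[CH2:4])[cH:7][cH:1]1>>CC(C)OC1=[CH:1][C@H:7]([CH2:4][CH:5]=[CH2:6])[C:9](=[O:3])C=C1`.

As drawn, from left to right, this step is a Claisen-type [3,3]-sigmatropic rearrangement of an allyl vinyl or allyl aryl ether, sulfide or amine.

I commit to the bonds. C7-C4 forms. O3-C6 breaks. C9-O3 rises to a double bond. C6-C5 rises to a double bond. C5-C4 drops to a single bond. The ring of the product is no longer drawn aromatic. The transition state is a boat: O3, C9, C7, C4, C5 and C6 lie roughly as in the boat form of cyclohexane, not as in its chair form.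

What would one expect from this? The forecaster reasoned that a boat would be clearly worse than a chair. It pictured the allyl fragment eclipsed over the ring. The forecaster thought the isopropoxy group would loosen the carbon-oxygen bond. That should lower the barrier a little. For the energy of the step, the forecaster reasoned that the new carbonyl and the new carbon-carbon bond would pay well. It thought the lost aromatic ring would cost more. The forecaster expected the product to end above the reactant.

Now I need a convention. The level is ωB97M-V/def2-TZVP//B3LYP-D3(BJ)/def2-SVP in the gas phase, the energies are given in electronic energy and a barrier is counted from the reactant at its lowest located minimum, unless something else is named.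

The climb to the boat comes out as a 44.0 kcal/mol barrier at ωB97M-V/def2-TZVP//B3LYP-D3(BJ)/def2-SVP in the gas phase, in electronic energy, above the reactant at its lowest located minimum. On that climb, the blind forecast of 38.0 kcal/mol for the barrier in electronic energy above the reactant at its lowest located minimum at ωB97M-V/def2-TZVP//B3LYP-D3(BJ)/def2-SVP in the gas phase came out 6.0 kcal/mol too low.

That is only the bare electronic energy, so I go through the other kinds one at a time. Zero-point energy is the energy of vibration that a molecule keeps even in its lowest state. With it included, I write a 42.2 kcal/mol barrier at ωB97M-V/def2-TZVP//B3LYP-D3(BJ)/def2-SVP in the gas phase, in electronic energy with zero-point energy, above the reactant at its lowest located minimum. Enthalpy brings a 42.0 kcal/mol barrier at ωB97M-V/def2-TZVP//B3LYP-D3(BJ)/def2-SVP in the gas phase, in enthalpy, above the reactant at its lowest located minimum. Free energy comes next, with a 42.9 kcal/mol barrier at ωB97M-V/def2-TZVP//B3LYP-D3(BJ)/def2-SVP in the gas phase, in free energy (harmonic, 1 atm), above the reactant at its lowest located minimum. Treating the low modes differently gives a 42.6 kcal/mol barrier at ωB97M-V/def2-TZVP//B3LYP-D3(BJ)/def2-SVP in the gas phase, in free energy (low modes after Grimme, 1 atm), above the reactant at its lowest located minimum. Then I change the standard state and note a 42.9 kcal/mol barrier at ωB97M-V/def2-TZVP//B3LYP-D3(BJ)/def2-SVP in the gas phase, in free energy (harmonic, 1 M), above the reactant at its lowest located minimum. The low-mode treatment under that standard state gives a 42.6 kcal/mol barrier at ωB97M-V/def2-TZVP//B3LYP-D3(BJ)/def2-SVP in the gas phase, in free energy (low modes after Grimme, 1 M), above the reactant at its lowest located minimum.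

Now the zero of the count. The minimum at the reactant end of the path is a starting point of its own. From there I write a 43.4 kcal/mol barrier at ωB97M-V/def2-TZVP//B3LYP-D3(BJ)/def2-SVP in the gas phase, in electronic energy, above the minimum at the reactant end of the path.

Last, where the step leads. I note a reaction energy of 9.5 kcal/mol at B3LYP-D3(BJ)/def2-SVP in the gas phase, in electronic energy, between the minima at the two ends of the path. The path carries a reaction energy of 7.5 kcal/mol at ωB97M-V/def2-TZVP//B3LYP-D3(BJ)/def2-SVP in the gas phase, in electronic energy, between the minima at the two ends of the path. The step carries a reaction energy of 6.1 kcal/mol at ωB97M-V/def2-TZVP//B3LYP-D3(BJ)/def2-SVP in the gas phase, in electronic energy, between the reactant and the product, each at its lowest located minimum. The blind forecast of 5.0 kcal/mol for the reaction energy in electronic energy between the reactant and the product, each at its lowest located minimum at ωB97M-V/def2-TZVP//B3LYP-D3(BJ)/def2-SVP in the gas phase came out 1.1 kcal/mol too low, which counts as a hit.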